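In `[H]/[N:4]=[CH:1]/C.N[CH:2]=[O:6]>>C[C@@H:1]1[O:6][C@H:2](N)[NH:4]1`, the bonds to be made are N4-C2 and C1-O6, and the double bonds C2-O6 and C1-N4 each drop to a single bond. In this step, as in every member of its class, a carbon-nitrogen bond forms, a carbon-oxygen bond forms, a carbon-nitrogen double bond becomes a single bond and a carbon-oxygen double bond becomes a single bond; the members are steps that start from two molecules, all from a public data set and recomputed here. The class takes in which changing bonds share an atom and leaves out all else in a structure; in size the members go up to 9 non-hydrogen atoms. The molecule carrying N4 is ethanimine, `[H]/[N:4]=[CH:1]/C`: C1 bears a methyl group and one hydrogen, and N4 bears one hydrogen. The molecule carrying O6 is formamide, `N[CH:2]=[O:6]`: C2 bears an amino group and one hydrogen, and O6 is bonded to C2 alone. Each molecule brings one carbon and one heteroatom of a double bond to the step, and each carbon takes the heteroatom of the other molecule. Both partners are neutral as drawn. At the saddle point the reacting atoms form a ring of four atoms. The product, `C[C@@H:1]1[O:6][C@H:2](N)[NH:4]1`, has a new four-membered ring of two carbons, one oxygen and one nitrogen: C1 now bears O6 and N4 beside its methyl group and hydrogen, C2 bears O6 and N4 beside its amino group and hydrogen, and O6 has a bond to each carbon. Both ring carbons are stereocentres in the drawing. Electronic energies in the gas phase, barriers from the separated molecules; both levels on geometries from B3LYP-D3(BJ)/def2-SVP. This step's barrier reads 48.0 kcal/mol at M06-2X/def2-TZVP and 47.4 kcal/mol at ωB97M-V/def2-TZVP, a move by -0.6 kcal/mol. In its class, 88 steps computed alike, the same change comes to -1.5 kcal/mol in the median and to between -2.3 kcal/mol and -0.9 kcal/mol in eight of ten: this step lies over the upper end of that span. The barrier at ωB97M-V/def2-TZVP of a next step computed alike is estimated by its barrier at M06-2X/def2-TZVP with the class's median added, give or take 0.8 kcal/mol: eight of ten or more of the counted steps lay inside. Left as it stands, this step's 48.0 kcal/mol at M06-2X/def2-TZVP lies 0.6 kcal/mol from its barrier at ωB97M-V/def2-TZVP; once the median is added the distance is 0.9 kcal/mol (the sum: 46.5 kcal/mol): outside the allowance; on this step the median added makes the miss larger, not smaller. This step belongs to the 88 steps counted.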